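`C[C:8](C)=[C:1](O)[NH:4][CH2:6][CH3:3]`

Two bonds carry this rearrangement: C3-C8 forms and C6-C3 breaks. In the reactant `C[C:8](C)=[C:1](O)[NH:4][CH2:6][CH3:3]` the methyl carbon C3 is the end of the ethyl group on N4, bonded to the methylene carbon C6. C8 is the alkene carbon that bears two methyl groups, and it is double-bonded to C1, the carbon that holds the hydroxyl group and N4. In the product `C[C:8](C)(/[C:1](O)=[NH+:4]\[CH2-:6])[CH3:3]` the methyl group stands on C8, which now has four carbon neighbours. C6 is left as a terminal methylene carbon drawn with a negative formal charge, next to N4 drawn with a positive one. The double bond is drawn between C1 and N4 in place of the alkene. The migrating carbon travels from one end of the chain C6, N4, C1, C8 to the other, and at the saddle point the reacting atoms C3, C6, N4, C1 and C8 form a ring of five atoms.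

The structures leave several things open. How high is the barrier for moving a methyl group between two carbon atoms in this way? What does the charge-separated product cost against the neutral reactant? And how much do both numbers move when the level of theory is changed while the geometries stay the same?

A convention comes before any number: the level is B3LYP-D3(BJ)/def2-SVP in the gas phase and the energies are given in electronic energy, unless something else is named; a barrier is counted from the minimum at the reactant end of the path. For the climb to the saddle point the calculation gives a barrier of 82.7 kcal/mol in electronic energy above the minimum at the reactant end of the path at B3LYP-D3(BJ)/def2-SVP in the gas phase. For the product it gives a reaction energy of 37.5 kcal/mol in electronic energy between the minima at the two ends of the path at B3LYP-D3(BJ)/def2-SVP in the gas phase.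

Single points follow, one functional after the other. The calculation then gives a barrier of 87.8 kcal/mol in electronic energy above the minimum at the reactant end of the path at M06-2X/def2-TZVP//B3LYP-D3(BJ)/def2-SVP in the gas phase. Against the geometry's own level, going from B3LYP-D3(BJ)/def2-SVP to M06-2X/def2-TZVP//B3LYP-D3(BJ)/def2-SVP, in electronic energy in the gas phase, raises the barrier, counted from the minimum at the reactant end of the path, by 5.2 kcal/mol. The product side comes out as a reaction energy of 40.6 kcal/mol in electronic energy between the minima at the two ends of the path at M06-2X/def2-TZVP//B3LYP-D3(BJ)/def2-SVP in the gas phase.

The remaining functional yields a barrier of 88.5 kcal/mol in electronic energy above the minimum at the reactant end of the path at ωB97M-V/def2-TZVP//B3LYP-D3(BJ)/def2-SVP in the gas phase. Here, going from B3LYP-D3(BJ)/def2-SVP to ωB97M-V/def2-TZVP//B3LYP-D3(BJ)/def2-SVP, in electronic energy in the gas phase, raises the barrier, counted from the minimum at the reactant end of the path, by 5.8 kcal/mol. For the product the calculation gives a reaction energy of 41.7 kcal/mol in electronic energy between the minima at the two ends of the path at ωB97M-V/def2-TZVP//B3LYP-D3(BJ)/def2-SVP in the gas phase.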